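`N[CH2:1][CH2:6][N:3]=[O:9]`

The bonds change in a ring of three atoms at the saddle point: C1, C6 and N3. In the reactant `N[CH2:1][CH2:6][N:3]=[O:9]` the chain runs from the amino group through C1 and C6 to N3, which carries a double bond to O9. In the product `N[CH2:1][N+:3]([O-:9])=[CH2:6]` C1 is attached to N3.

Which bonds must change for that? C1-N3 forms and C6-C1 breaks, so the aminomethyl group moves from carbon to the neighbouring nitrogen. C6-N3 rises to a double bond and leaves C6 as a terminal methylene end. N3-O9 drops to a single bond, with a positive formal charge on N3 and a negative one on O9. The whole step is `N[CH2:1][CH2:6][N:3]=[O:9]>>N[CH2:1][N+:3]([O-:9])=[CH2:6]`.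

How high is the climb to that three-membered arrangement? A convention is needed before any energy: energies are given in electronic energy at B3LYP-D3(BJ)/def2-SVP in the gas phase, unless something else is named, and a barrier is counted from the minimum at the reactant end of the path. For the migration the calculation gives a barrier of 42.6 kcal/mol in electronic energy above the minimum at the reactant end of the path at B3LYP-D3(BJ)/def2-SVP in the gas phase. Between the two ends it gives a reaction energy of -8.3 kcal/mol in electronic energy between the minima at the two ends of the path at B3LYP-D3(BJ)/def2-SVP in the gas phase.

What remains of these values when the same functional is taken in its plain form? The calculation then gives a barrier of 43.0 kcal/mol in electronic energy above the minimum at the reactant end of the path at B3LYP/def2-SVP//B3LYP-D3(BJ)/def2-SVP in the gas phase. For this change, going from B3LYP-D3(BJ)/def2-SVP to B3LYP/def2-SVP//B3LYP-D3(BJ)/def2-SVP, in electronic energy in the gas phase, moves the barrier, counted from the minimum at the reactant end of the path, by 0.3 kcal/mol, which counts as about the same. The reaction energy is then a reaction energy of -8.1 kcal/mol in electronic energy between the minima at the two ends of the path at B3LYP/def2-SVP//B3LYP-D3(BJ)/def2-SVP in the gas phase.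

What does the next functional make of the same saddle point and minima? Here the calculation gives a barrier of 48.6 kcal/mol in electronic energy above the minimum at the reactant end of the path at M06-2X/def2-TZVP//B3LYP-D3(BJ)/def2-SVP in the gas phase. Against the starting value, going from B3LYP-D3(BJ)/def2-SVP to M06-2X/def2-TZVP//B3LYP-D3(BJ)/def2-SVP, in electronic energy in the gas phase, raises the barrier, counted from the minimum at the reactant end of the path, by 6.0 kcal/mol. The calculation also gives a reaction energy of -5.7 kcal/mol in electronic energy between the minima at the two ends of the path at M06-2X/def2-TZVP//B3LYP-D3(BJ)/def2-SVP in the gas phase.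

And the remaining functional? For the energy between the ends the calculation gives a reaction energy of -3.4 kcal/mol in electronic energy between the minima at the two ends of the path at ωB97M-V/def2-TZVP//B3LYP-D3(BJ)/def2-SVP in the gas phase. For the climb it gives a barrier of 49.6 kcal/mol in electronic energy above the minimum at the reactant end of the path at ωB97M-V/def2-TZVP//B3LYP-D3(BJ)/def2-SVP in the gas phase. In this case, going from B3LYP-D3(BJ)/def2-SVP to ωB97M-V/def2-TZVP//B3LYP-D3(BJ)/def2-SVP, in electronic energy in the gas phase, raises the barrier, counted from the minimum at the reactant end of the path, by 7.0 kcal/mol.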